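The exam question is this: follow the step `CC/[CH:7]=[N+:4](/C)[O-:5].C/[CH:1]=[N:6]/C>>CC[C@H:7]1[N:4](C)[O:5][C@@H:1](C)[N:6]1C` along its path, and say which bonds change, where the transition state lies and what barrier the step has.

In the first molecule, C7 carries an ethyl group and one hydrogen and is doubly bonded to N4. N4 also carries a methyl group and O5, and the drawing gives N4 a formal positive charge and O5 a formal negative charge. C7 and O5 are the two ends of the chain C7, N4, O5. In the second molecule, C1 carries a methyl group and one hydrogen and is doubly bonded to N6, which carries a methyl group of its own.

As drawn, from left to right, this step is a 1,3-dipolar cycloaddition of a nitrone to an imine.

The product `CC[C@H:7]1[N:4](C)[O:5][C@@H:1](C)[N:6]1C` holds a ring of five atoms. In that ring O5 stands between N4 and C1, and N6 stands between C1 and C7. The ethyl group remains on C7, the methyl group remains on C1, and N4 and N6 each keep their methyl groups. Both C7 and C1 are drawn as stereocentres in the product. Reading the two sides against each other, C7-N6 forms and O5-C1 forms. C7-N4 drops to a single bond. N6-C1 drops to a single bond.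

What the drawings leave open is the height of the barrier and the place of the transition state on the path. In what comes next, energies are given in electronic energy at B3LYP-D3(BJ)/def2-SVP in the gas phase and a barrier is counted from the complex of the two partners, unless something else is named. As for the bonds, the bond orders are of Wiberg's kind, in the IAO basis.

For the atom pairs C7 with N6 and O5 with C1, the calculation finds that the point at 3% of the stretch of the path in which the bonds change has an electronic energy at B3LYP-D3(BJ)/def2-SVP in the gas phase of 6.0 kcal/mol above the complex of the two partners, with 2.57 Å for C7-N6 (bond order 0.06), 2.50 Å for O5-C1 (0.07).

How high is the barrier? The climb comes out as a barrier of 17.2 kcal/mol at B3LYP-D3(BJ)/def2-SVP in the gas phase, in electronic energy, above the complex of the two partners. Beside it stands a barrier of 19.5 kcal/mol at ωB97M-V/def2-TZVP//B3LYP-D3(BJ)/def2-SVP in the gas phase, in electronic energy, above the complex of the two partners.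

Where does the transition state lie? 50% of the stretch of the path in which the bonds change lies before the transition state.

How far have the two forming bonds changed at the transition state? At the transition state the two forming bonds stand, on average, at 41% of their change in bond order; under 40% counts as early and over 60% as late, so it is central; the per cent of the stretch measures something else, the place on the way.

The optimised transition state has the exo shape, and its reacting atoms form a ring of five atoms. Along the path the bonds change in one stage.

Returning to C7-N6 and O5-C1 on the computed path, the point at 76% of the stretch of the path in which the bonds change has an electronic energy at B3LYP-D3(BJ)/def2-SVP in the gas phase of 6.8 kcal/mol above the complex of the two partners, with 1.63 Å for C7-N6 (bond order 0.82), 1.86 Å for O5-C1 (0.61).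

At 76% of that stretch the path is not yet at its end: the energy there lies 21.0 kcal/mol above the minimum at the product end of the path. The step has a reaction energy of -14.2 kcal/mol at B3LYP-D3(BJ)/def2-SVP in the gas phase, in electronic energy, between the minima at the two ends of the path.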